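On the board we have `C1CC1[N+:3](=[CH2:8])[O-:9].CO/[CH:1]=[CH:6]/C#N>>CO[C@@H:1]1[CH2:8][N:3](C2CC2)[O:9][C@H:6]1C#N`, and we begin with the groups on the reacting atoms. C8 is a bare methylene end, joined by a double bond to N3. N3 carries the cyclopropyl group and a formal positive charge, and O9 beside it carries the formal negative charge. On the alkene, C1 bears the methoxy group and C6 bears the cyano group. Reading across the arrow, C8-C1 forms and O9-C6 forms. C8-N3 drops to a single bond, and C1-C6 drops to a single bond. The product holds a five-membered ring of C1, C8, N3, O9 and C6, with the cyclopropyl group still on N3.

As drawn, from left to right, this step is a 1,3-dipolar cycloaddition of a nitrone to an alkene.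

What should we make of the climb from these structures alone? The forecaster reasoned that the cyano group should activate the alkene. It expected the methoxy group on the other alkene carbon to cancel part of that. For the far end of the step, the forecaster reasoned that two pi bonds become two sigma bonds as a five-membered ring forms. It expected a strongly exothermic step.

Now we need one convention before any energy: unless something else is named, barriers are counted from the separated molecules and given in electronic energy, in the gas phase, at ωB97M-V/def2-TZVP//B3LYP-D3(BJ)/def2-SVP. On that footing the calculation gives an 18.0 kcal/mol barrier in electronic energy above the separated molecules at ωB97M-V/def2-TZVP//B3LYP-D3(BJ)/def2-SVP in the gas phase. The blind forecast of 12.0 kcal/mol for the barrier in electronic energy above the separated molecules at ωB97M-V/def2-TZVP//B3LYP-D3(BJ)/def2-SVP in the gas phase came out 6.0 kcal/mol too low.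

We now walk along the kinds of energy for this same saddle point. Zero-point energy comes next, with an 18.6 kcal/mol barrier in electronic energy with zero-point energy above the separated molecules at ωB97M-V/def2-TZVP//B3LYP-D3(BJ)/def2-SVP in the gas phase. Enthalpy brings us to an 18.3 kcal/mol barrier in enthalpy above the separated molecules at ωB97M-V/def2-TZVP//B3LYP-D3(BJ)/def2-SVP in the gas phase. Free energy enters with a 31.0 kcal/mol barrier in free energy (harmonic, 1 atm) above the separated molecules at ωB97M-V/def2-TZVP//B3LYP-D3(BJ)/def2-SVP in the gas phase.

The treatment of low modes after Grimme places each vibration's entropy between that of a harmonic oscillator and that of a free rotor, closer to the rotor the softer the vibration, while zero-point energy and enthalpy stay harmonic. That treatment gives us a 31.7 kcal/mol barrier in free energy (low modes after Grimme, 1 atm) above the separated molecules at ωB97M-V/def2-TZVP//B3LYP-D3(BJ)/def2-SVP in the gas phase. The standard state is the last item on our list, and there we write a 29.1 kcal/mol barrier in free energy (harmonic, 1 M) above the separated molecules at ωB97M-V/def2-TZVP//B3LYP-D3(BJ)/def2-SVP in the gas phase. Its counterpart is a 29.8 kcal/mol barrier in free energy (low modes after Grimme, 1 M) above the separated molecules at ωB97M-V/def2-TZVP//B3LYP-D3(BJ)/def2-SVP in the gas phase.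

Where else can the count begin? The two partners can also sit together as a complex at the reactant end of the path, and that minimum is a starting point of its own. From it we write a 21.7 kcal/mol barrier in electronic energy above the complex of the two partners at ωB97M-V/def2-TZVP//B3LYP-D3(BJ)/def2-SVP in the gas phase. The harmonic count from that minimum is a 25.3 kcal/mol barrier in free energy (harmonic, 1 atm) above the complex of the two partners at ωB97M-V/def2-TZVP//B3LYP-D3(BJ)/def2-SVP in the gas phase. With the low modes treated as above we have a 23.8 kcal/mol barrier in free energy (low modes after Grimme, 1 atm) above the complex of the two partners at ωB97M-V/def2-TZVP//B3LYP-D3(BJ)/def2-SVP in the gas phase.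

Next we ask how far apart the two zeros lie. Counted from the complex of the two partners the barrier in electronic energy at B3LYP-D3(BJ)/def2-SVP in the gas phase is 5.9 kcal/mol higher than counted from the separated molecules. The depth of the complex is no sharp number here: in a double-zeta basis close partners borrow each other's basis functions, and that lowers both the complex and the transition state by a few kcal/mol against the separated molecules.

Last, we look at where the step leads. The two sides differ by a -25.6 kcal/mol reaction energy in electronic energy between the separate, relaxed molecules of the two sides at ωB97M-V/def2-TZVP//B3LYP-D3(BJ)/def2-SVP in the gas phase. The blind forecast of -26.0 kcal/mol for the reaction energy in electronic energy between the separate, relaxed molecules of the two sides at ωB97M-V/def2-TZVP//B3LYP-D3(BJ)/def2-SVP in the gas phase came out 0.4 kcal/mol too low, which counts as a hit. The path itself has a -16.7 kcal/mol reaction energy in electronic energy between the minima at the two ends of the path at ωB97M-V/def2-TZVP//B3LYP-D3(BJ)/def2-SVP in the gas phase. The geometry level gives a -9.0 kcal/mol reaction energy in electronic energy between the minima at the two ends of the path at B3LYP-D3(BJ)/def2-SVP in the gas phase.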